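`O=[C:1]=[C:2](F)F.COC(=O)OC[C:5]#[CH:3]`

Two bonds have to be made, C2-C5 and C1-C3, in the reaction `O=[C:1]=[C:2](F)F.COC(=O)OC[C:5]#[CH:3]>>COC(=O)OC[C:5]1=[CH:3][C:1](=O)[C:2]1(F)F`. No bond breaks as drawn, yet two bonds of the starting molecules are drawn differently in the product. In the ketene, C1 carries the oxygen and C2 the two fluorines; C1-C2 is drawn double there and drops to a single bond in the ring. In the alkyne, C3 is the terminal carbon with its hydrogen, and C5 carries the methylene group that links the alkyne to the methyl carbonate. C3-C5 is drawn triple in the alkyne and double in the ring. The new bonds join C2 to C5 and C1 to C3, so each alkyne carbon receives one ketene carbon. The product carries a four-membered ring. Read round that ring, the atoms run C1, C2, C5, C3: C1 bears the oxygen, C2 the fluorines, C5 the carbonate side chain and C3 the hydrogen. As drawn, from left to right, this step is a [2+2] cycloaddition of a ketene with an alkyne to a cyclobutenone.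

Two distances serve to follow the path, those of C2-C5 and C1-C3. By bond order is meant the Wiberg bond order in the IAO basis. The setting, unless another is named: electronic energy, B3LYP-D3(BJ)/def2-SVP, the gas phase, with a barrier measured from the complex of the two partners. The atoms to look at are C2 and C5 on one side, C1 and C3 on the other. 1% of the way along the stretch of the path in which the bonds change, the electronic energy at B3LYP-D3(BJ)/def2-SVP in the gas phase lies 6.4 kcal/mol above the complex of the two partners; C2-C5 measures 2.98 Å (bond order 0.01), C1-C3 measures 2.42 Å (0.10).

Where does the transition state lie? The transition state comes at 18% of the stretch of the path in which the bonds change. How high is the climb to it? It comes out as a barrier of 10.5 kcal/mol at B3LYP-D3(BJ)/def2-SVP in the gas phase, in electronic energy, above the complex of the two partners. Beside it stands a barrier of 13.8 kcal/mol at ωB97M-V/def2-TZVP//B3LYP-D3(BJ)/def2-SVP in the gas phase, in electronic energy, above the complex of the two partners. How far have the bond changes come at this transition state? Judged by how far the bond changes have come at the transition state, 22% on average (under 40% early, over 60% late), the transition state is early; the per cent of the stretch says where it lies on the way, which is another measure. Which of the two new bonds has come further there? C1-C3 is further along than C2-C5 at the transition state.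

Do the two bonds change together or one after the other? Along the path C1-C3 changes before C2-C5. For each bond the calculation also places the midpoint of its change: C1-C3 has made half of its change by 22% of the stretch of the path in which the bonds change, and C2-C5 has made half of its change by 66% of that stretch. The path runs in two stages through a single transition state, with no minimum between them.

The lengths of C2-C5 and C1-C3 are the next thing to look at. 99% of the way along the stretch of the path in which the bonds change, the electronic energy at B3LYP-D3(BJ)/def2-SVP in the gas phase lies 32.7 kcal/mol below the complex of the two partners; C2-C5 measures 1.67 Å (bond order 0.87), C1-C3 measures 1.48 Å (1.01). From the point at 99% of that stretch the energy has 34.5 kcal/mol yet to fall to the minimum at the product end of the path. For the whole step the calculation finds a -67.2 kcal/mol reaction energy at B3LYP-D3(BJ)/def2-SVP in the gas phase, in electronic energy, between the minima at the two ends of the path.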